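Student: What happens in this step, and how high is its barrier: `[BH3-:6][NH3+:9].Clc1ccc(C[CH:5]=[O:8])cc1>>[BH2:6][NH2:9].Clc1ccc(C[CH2:5][OH:8])cc1`?

Tutor: Let us begin by reading the groups off the drawing. In `[BH3-:6][NH3+:9]`, boron B6 and nitrogen N9 are bonded to each other, and each carries three hydrogens; among them are H6 on B6 and H9 on N9. As drawn, B6 has a formal negative charge and N9 a formal positive charge. In `[O:8]=[CH:5]Cc1ccc(Cl)cc1`, C5 is the carbon of an aldehyde group: it is double-bonded to O8 and also carries one hydrogen and a methylene group. That methylene joins C5 to a six-membered benzene ring, and a chlorine stands on the ring carbon opposite the methylene.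

As drawn, from left to right, this step is a transfer of two hydrogens from an amine borane to a carbonyl group.

Take the hydrogen on boron. B6-H6 breaks and H6-C5 forms, which carries H6 from boron to the aldehyde carbon. Now take the hydrogen on nitrogen. H9-N9 breaks and H9-O8 forms, which carries H9 from nitrogen to the aldehyde oxygen. C5-O8 drops to a single bond. The line between B6 and N9 is drawn single on both sides. The chlorine, the ring and the methylene keep all their drawn bonds.

In the products, C5 bears two hydrogens, one of them the former H6, and O8 bears the former H9: the aldehyde has become an alcohol. B6 and N9 each bear two hydrogens, and neither carries a formal charge.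

The geometries come from B3LYP-D3(BJ)/def2-SVP; the barriers, electronic energies in the gas phase, count from the complex of the two partners. A complex of the two molecules lies 14.9 kcal/mol below them at B3LYP-D3(BJ)/def2-SVP, and the saddle point 5.8 kcal/mol below them: counted from the separated molecules the barrier would be negative, so the barriers here count from the complex. Keep basis-set superposition in mind: with a double-zeta basis, partners that sit close use each other's basis functions, so the complex and the saddle point both come out a few kcal/mol too low relative to the separated molecules. From B3LYP-D3(BJ)/def2-SVP to ωB97M-V/def2-TZVP this step's barrier goes from 9.1 kcal/mol to 13.3 kcal/mol: by +4.2 kcal/mol. Of its class 155 steps are computed alike: for them that move has a median of +3.4 kcal/mol, and eight of ten lie between +2.4 kcal/mol and +4.3 kcal/mol: this step lies inside that span. For a next step of this class computed alike: add the class's median to the barrier at B3LYP-D3(BJ)/def2-SVP and allow for 1.0 kcal/mol: in eight of ten or more of these steps the sum lay that near the barrier at ωB97M-V/def2-TZVP. On this step itself 9.1 kcal/mol with the median added gives 12.5 kcal/mol, 0.8 kcal/mol from the 13.3 kcal/mol at ωB97M-V/def2-TZVP: within that allowance; taken as it is, the barrier at B3LYP-D3(BJ)/def2-SVP misses that at ωB97M-V/def2-TZVP by 4.2 kcal/mol; this step is itself among the 155 steps counted.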